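In `[CH:1]#[N+:8][NH-:5].C[C:6](C)=[CH2:7]>>C[C:6]1(C)[CH:1]=[N:8][NH:5][CH2:7]1`, with C1-C6 and N5-C7 to be made, which bonds change and what barrier does the step have?

As drawn, from left to right, this step is a 1,3-dipolar cycloaddition of a nitrile imine to an alkene.

C1-C6 and N5-C7 are the two bonds to be made, and each joins one molecule to the other. No bond is drawn as broken outright: every atom of both molecules stands in the product. Three further bonds lie between the reacting atoms. C1-N8 is drawn triple in `[CH:1]#[N+:8][NH-:5]` and double in the product. C6-C7 drops to a single bond. N8-N5 is drawn single on both sides.

The nitrile imine is a chain of three heavy atoms, C1, N8 and N5. C1 is its carbon end and bears one hydrogen. N8 is the middle atom, bears no hydrogen and carries the formal positive charge. N5 is the other end, bears one hydrogen and carries the formal negative charge. The alkene `[CH2:7]=[C:6](C)C` has two different ends. C6 bears two methyl groups and no hydrogen, and C7 is a methylene end with two hydrogens. The drawing pairs these ends in one way: C1 joins C6, the carbon with the methyl groups, and N5 joins the methylene end C7.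

A ring of five atoms is new in `C[C:6]1(C)[CH:1]=[N:8][NH:5][CH2:7]1`, running through C1, N8, N5, C7 and C6. It is neutral, with neither formal charge left. C6 now bears its two methyl groups beside its two ring bonds, C1 keeps its hydrogen and N5 keeps its hydrogen.

On geometries from B3LYP-D3(BJ)/def2-SVP throughout: electronic energies in the gas phase, with barriers from the separated molecules.

From B3LYP/def2-SVP to B3LYP-D3(BJ)/def2-SVP this step's barrier goes from 14.4 kcal/mol to 8.5 kcal/mol: by -5.9 kcal/mol.

The 173 steps of its class computed alike show -6.6 kcal/mol in the median for that change, eight of ten between -7.9 kcal/mol and -5.7 kcal/mol: this step lies inside that span.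

A next step of this class computed alike: its barrier at B3LYP/def2-SVP plus the class's median, give or take 1.3 kcal/mol, is what to expect at B3LYP-D3(BJ)/def2-SVP: it held in eight of ten or more of these steps.

Tried on this step: 7.8 kcal/mol expected, 8.5 kcal/mol found at B3LYP-D3(BJ)/def2-SVP: off by 0.7 kcal/mol, inside the allowance.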